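Which groups sit on the reacting atoms? The oxazol-2-yl member is drawn as `c1coc([C:6](=[O:5])[SiH3:7])n1>>c1coc([C:6][O:5][SiH3:7])n1`. The other member starts from `COc1ccc([C:6](=[O:5])[SiH3:7])cc1`. In each, C6 bears O5 through a double bond, the silyl group through Si7, and a ring through a carbon-carbon bond. In the oxazol-2-yl ring, the atom joined to C6 stands between a ring oxygen and a ring nitrogen. In the 4-methoxyphenyl ring, the methoxy group sits para to C6.

What has to happen? Si7-O5 forms and Si7-C6 breaks, while C6-O5 drops to a single bond. The silyl group thus passes from carbon to oxygen, and C6 ends with two bonds, one to O5 and one to the ring. The one change in the pair is the ring, and it stands directly on C6, an atom of the breaking bond.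

What did the forecaster make of that ring? The forecaster pictured electron density flowing toward C6 at the saddle point. It reasoned that the group on C6 would decide how comfortable this carbon is. It expected the 4-methoxyphenyl ring to stabilize the reactant carbonyl and to do nothing helpful for that carbon. It expected the oxazol-2-yl ring to be an electron-poor acceptor that would take up the density from C6 and stabilize the reactant carbonyl less. The forecaster concluded that the oxazol-2-yl member would have the lower barrier and would lie below the other by a definite gap.

The level is ωB97M-V/def2-TZVP//B3LYP-D3(BJ)/def2-SVP in the gas phase and the energies are given in electronic energy, unless something else is named; a barrier is counted from the reactant at its lowest located minimum. The blind forecast that the oxazol-2-yl member would have the lower barrier does not hold: the barrier in electronic energy above the reactant at its lowest located minimum at ωB97M-V/def2-TZVP//B3LYP-D3(BJ)/def2-SVP in the gas phase for the 4-methoxyphenyl member, 27.2 kcal/mol, is lower than that for the oxazol-2-yl member, 33.5 kcal/mol. On the size of the gap, the blind forecast of 3.0 kcal/mol for the gap by which the oxazol-2-yl member would lie below the other, both barriers taken in electronic energy above the reactant at its lowest located minimum at ωB97M-V/def2-TZVP//B3LYP-D3(BJ)/def2-SVP in the gas phase, came out 9.3 kcal/mol too large. In the calculation, the barrier in electronic energy above the reactant at its lowest located minimum at ωB97M-V/def2-TZVP//B3LYP-D3(BJ)/def2-SVP in the gas phase of the 4-methoxyphenyl member lies 6.3 kcal/mol below that of the oxazol-2-yl member.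

How high are the barriers at the level that supplied the geometries? The barrier in electronic energy above the reactant at its lowest located minimum at B3LYP-D3(BJ)/def2-SVP in the gas phase for the 4-methoxyphenyl member, 33.9 kcal/mol, is lower than that for the oxazol-2-yl member, 39.4 kcal/mol.

What do the two transition states show? The charges are IAO charges and the bond orders are of Wiberg's kind, in the IAO basis, at B3LYP-D3(BJ)/def2-SVP. The transition state is central in both members. The ring stands on C6. The bond to ask about next is Si7-C6. The share of its change in bond order that Si7-C6 has made at the transition state of the oxazol-2-yl member, 43%, is smaller than that at the transition state of the 4-methoxyphenyl member, 53%. The other end of the migration is O5, and the bond to ask about there is Si7-O5. The share of its change in bond order that Si7-O5 has made at the transition state of the oxazol-2-yl member, 55%, is smaller than that at the transition state of the 4-methoxyphenyl member, 67%.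

What charge sits on the reacting atoms at that point? The charge on O5 at the transition state of the 4-methoxyphenyl member, -0.49 e, is more negative than that at the transition state of the oxazol-2-yl member, -0.44 e. For the other reacting atoms, the two members are about the same in the charge on Si7 and the charge on C6, all at the transition state.

Where does the step end? In each member the silyl group ends on O5. The reaction energy in electronic energy between the separate, relaxed molecules of the two sides at ωB97M-V/def2-TZVP//B3LYP-D3(BJ)/def2-SVP in the gas phase for the 4-methoxyphenyl member, 25.5 kcal/mol, is lower than that for the oxazol-2-yl member, 28.7 kcal/mol.

Does the barrier go along with the progress of Si7-O5 at the transition state?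

In this pair the lower barrier in electronic energy above the reactant at its lowest located minimum at ωB97M-V/def2-TZVP//B3LYP-D3(BJ)/def2-SVP in the gas phase goes with the larger share of its change in bond order that Si7-O5 has made at the transition state.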